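`CC(=O)[N-:6][N+:5](C)=[CH2:4].C/[CH:1]=[CH:9]/C=O`

The bonds to make are C4-C9 and N6-C1, in this reaction: `CC(=O)[N-:6][N+:5](C)=[CH2:4].C/[CH:1]=[CH:9]/C=O>>CC(=O)[N:6]1[N:5](C)[CH2:4][C@@H:9](C=O)[C@@H:1]1C`. The step drawn here, read from left to right, is a 1,3-dipolar cycloaddition of an azomethine imine to an alkene. C4-N5 drops to a single bond, and C9-C1 drops to a single bond. The first molecule on the left is the azomethine imine. N6 carries the negative formal charge and an acetyl group. N5, its neighbour, carries the positive formal charge and a methyl group, and it is double-bonded to C4, a methylene end with two hydrogens. The second molecule on the left is crotonaldehyde, a trans alkene with four carbons in all. C1 bears a methyl group and one hydrogen, and C9 bears the formyl group and one hydrogen. The right side holds one molecule, a neutral pyrazolidine: a saturated five-membered ring with two neighbouring nitrogens and no formal charges. In this product N6 is an amide nitrogen through its acetyl group, and N5 is a neutral amine nitrogen bearing its methyl group. C9 and C1 are stereocentres, each drawn with a defined configuration. The comparison is of electronic energies in the gas phase; only the level of the energy changes: the geometries are those of B3LYP-D3(BJ)/def2-SVP; reaction energies are differences between the separate, relaxed molecules of the two sides. This step's reaction energy reads -42.8 kcal/mol at B3LYP-D3(BJ)/def2-SVP and -45.9 kcal/mol at ωB97M-V/def2-TZVP; the shift is -3.1 kcal/mol. Over 238 counted steps of this class, shifts run from -2.9 kcal/mol to -0.7 kcal/mol in eight cases of ten, with a median of -1.9 kcal/mol; among those counted, this step lies under that span. On a further step of the class, the class's rule gives its reaction energy at ωB97M-V/def2-TZVP as the one at B3LYP-D3(BJ)/def2-SVP less 1.9 kcal/mol, with a margin of 1.2 kcal/mol, that span's farthest reach from its median; such a margin covers the move from one level to the other and says nothing of the error left at the second. This step by the rule: -42.8 kcal/mol less 1.9 kcal/mol comes to -44.7 kcal/mol, where ωB97M-V/def2-TZVP gives -45.9 kcal/mol; the difference, 1.2 kcal/mol, is inside the margin; since the margin is the span's longer side, a step beyond the end nearer the median can still lie inside it.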